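I start with what is drawn. The reactant is `O=CNCCO`, with labels `[OH:9][CH2:3][CH2:8][NH:5][CH:6]=[O:7]`. A formyl group sits on N5: C6 carries the carbonyl oxygen O7 and one hydrogen. N5 is joined to the methylene carbon C8. C8 is joined to C3, and C3 carries the hydroxyl group, O9 with H9, and the hydrogen H3. The products are `[H]/N=C/O` and `CC=O`.

Now I list what must change. C8-N5 breaks, and that splits the chain into two molecules. O9-H9 breaks and O7-H9 forms, so H9 goes from one oxygen to the other. C3-H3 breaks and C8-H3 forms, so H3 moves to the neighbouring carbon. O9-C3 rises to a double bond. C6-O7 drops to a single bond. N5-C6 rises to a double bond. The reacting atoms form a ring of eight atoms at the transition state.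

What would one expect from the structures alone? The forecaster reasoned that moving a hydrogen between two oxygens is the cheapest event on the surface. It reasoned that the amide oxygen takes up H9 readily, since the nitrogen lone pair could push electron density toward it. So O7-H9 was expected to change before C3-H3. The forecaster thought that C8 would pull H3 over only once the link to nitrogen was stretched. From this it pictured two stages passing over one saddle point. The saddle point was expected to be late, since the forecaster judged the heavy-atom cleavage and the shift of H3 to be the costly events. The forecaster also assumed that the products would lie above the reactant. For the barrier it expected a great cost, since a single bond between carbon and nitrogen would be cut with no catalyst.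

Now I walk the path. Two conventions come before any number. On energies: unless something else is named, an energy here is an electronic energy at B3LYP-D3(BJ)/def2-SVP in the gas phase, and a barrier is counted from the minimum at the reactant end of the path. On bonds: the bond orders are of Wiberg's kind, in the IAO basis.

I look at the reactant end. Where does H9 stand between its two oxygens, and how long is the link from C8 to N5? In the calculation, at 1% of the stretch of the path in which the bonds change the electronic energy at B3LYP-D3(BJ)/def2-SVP in the gas phase is 9.4 kcal/mol above the minimum at the reactant end of the path, with C8-H3 at 2.12 Å (bond order 0.01), O7-H9 at 1.55 Å (0.16), C3-H3 at 1.12 Å (0.93), O9-H9 at 0.98 Å (0.72), C8-N5 at 1.60 Å (0.93).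

Next I ask how high the top is. The climb along this path ends in a barrier of 66.4 kcal/mol in electronic energy above the minimum at the reactant end of the path at B3LYP-D3(BJ)/def2-SVP in the gas phase. A single-point energy on the same geometries yields a barrier of 68.3 kcal/mol in electronic energy above the minimum at the reactant end of the path at ωB97M-V/def2-TZVP//B3LYP-D3(BJ)/def2-SVP in the gas phase. On the height, the blind forecast of 55.0 kcal/mol for the barrier in electronic energy above the minimum at the reactant end of the path at B3LYP-D3(BJ)/def2-SVP in the gas phase came out 11.4 kcal/mol too low.

Where on the path is that top? The transition state comes at 60% of the stretch of the path in which the bonds change. The blind forecast that the transition state would be late does not hold: judged by how far the bond changes have come, the transition state is central.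

Then the sequence. C8 is the atom that gives up nitrogen and takes on H3. For its two bonds the computed path is clear: along the path C8-H3 lags behind C8-N5. The two bonds of H9 are the next pair, and along the path O7-H9 and O9-H9 change together. As to H9 against H3, the blind forecast that O7-H9 would change before C3-H3 along the path stays open: the calculation does not settle it.

How many stages does the path have? Regarding its shape, the forecast that the path would run in two stages does not hold: the path runs in one stage.

I finish at the product end. I want to see where H3 has settled, and what remains between C8 and N5. There, at 96% of the stretch of the path in which the bonds change the electronic energy at B3LYP-D3(BJ)/def2-SVP in the gas phase is 33.7 kcal/mol above the minimum at the reactant end of the path, with C8-H3 at 1.13 Å (bond order 0.86), O7-H9 at 1.00 Å (0.69), C3-H3 at 1.87 Å (0.04), O9-H9 at 1.51 Å (0.17), C8-N5 at 2.38 Å (0.03).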